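`c1c[cH:7][c:6]([C:5]([N:4]2[C@@H:3]3CC[C@H]([C@@H](C)C(=O)Nc4ccc(F)cc4)C[C@@H]3CC[CH2:2]2)=[O:1])cc1Cl`

The groups beside the bond you asked about come first: on C5 sit the carbonyl oxygen O1 and a chlorophenyl ring joined through C6, and on N4 sit C3, a ring-fusion carbon, and C2, a ring methylene. Here is the whole molecule: `c1c[cH:7][c:6]([C:5]([N:4]2[C@@H:3]3CC[C@H]([C@@H](C)C(=O)Nc4ccc(F)cc4)C[C@@H]3CC[CH2:2]2)=[O:1])cc1Cl`. The bond that turns is C5-N4, and a second amide, carrying a fluorophenyl group on its nitrogen, lies away from it on the side chain of the other ring. The motion is a rotation around the carbon-nitrogen bond of a tertiary amide. Your question, then: what does that turn cost, and where does it end? Both energies and geometries were computed with OrbMol v2, which is a neural network potential.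

A forecaster saw a note on the starting form, the drawing and the kind of step, and no number. It reasoned that turning this amide bond broke the overlap of the nitrogen lone pair with the carbonyl, and that the crowding at nitrogen, with branched C3 on one side, raised the flat ground state and eased the barrier compared with a simple dialkyl amide. It added that a benzamide turned more easily than an aliphatic amide, because the aryl ring could conjugate with the carbonyl once nitrogen stopped donating, and that the meta chlorine was too remote to clash. With nothing around the molecule to support the polar flat form, it took the barrier down further. At the saddle it pictured nitrogen pyramidalising and its lone pair leaving the carbonyl, which stretched the axis toward a single bond. Of the two forms it judged the start the comfortable one, with branched C3 beside the oxygen and C2 beside the ring, and it placed the end a little higher, with the branched carbon pushed toward the aryl ring and the hydrogen on C7.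

The measure is gas-phase electronic energy, from the starting minimum. The turn costs a barrier of 5.1 kcal/mol. One starting conformer lies behind the barrier. For the barrier the forecast stood at 14.0 kcal/mol, 8.9 kcal/mol too high. The second minimum sits 1.2 kcal/mol below the first. From there the molecule faces a barrier of 6.3 kcal/mol for the way back. On end minus start the forecaster named 0.8 kcal/mol, which is 2.0 kcal/mol too high.

Now read the geometry atom by atom, starting at the carbonyl oxygen. The side of O1 is held by C3 in the starting form and by C2 in the final form. The torsion O1-C5-N4-C2 moves from about 135° through 64° at the top of the barrier to about 15°. The dihedral angle O1-C5-N4-C3 is about -15° in the starting form, -63° at the top of the barrier and about -150° in the final form. At the top of the barrier C3 and C2 straddle the carbonyl plane and lean toward O1.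

Next, look at the nitrogen and its bond to the carbonyl carbon. C5-N4 goes from 1.38 Å through 1.43 Å at the top of the barrier to 1.36 Å. On the axis at the saddle point the forecaster offered 1.44 Å, which is 0.01 Å too long. In the starting form the sum of the three bond angles at N4 is 354°, at the top of the barrier about 335°, in the final form 358°. Only one of the two ways over the top was calculated.

Last, follow the ring on C5. C5-C6 turns as well on the way: the twist about C5-C6 (zero when flat) moves from about 45° through about 5° at the top of the barrier to about 65°. At the top of the barrier C5-C6 stands at 1.50 Å; it is 1.51 Å in the starting form and 1.50 Å in the final form, and at the top of the barrier C5-O1 stands at 1.21 Å; it is 1.22 Å in the starting form and 1.22 Å in the final form. OrbMol v2 imitates ωB97M-V with def2-TZVPD.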